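Notes to self on this cycloaddition. The forecaster could see the structures and which bonds change, and it could see no computed number. The step as drawn: `CC(=O)[CH:1]=[N+:3]=[N-:4].O=C(C(F)(F)F)[C:9]1=[CH:7]CCC1>>CC(=O)[C@@H:1]1[N:3]=[N:4][C@@H:7]2CCC[C@:9]12C(=O)C(F)(F)F`. The step drawn here, read from left to right, is a 1,3-dipolar cycloaddition of a diazo compound to an alkene. Partner A is `CC(=O)[CH:1]=[N+:3]=[N-:4]`, which bears C1, N3 and N4, and partner B is `O=C([C:9]1=[CH:7]CCC1)C(F)(F)F`, which bears C7 and C9.

Reading the drawing: C1 carries the acetyl group and is bonded to N3, and N3 is bonded to N4. C9 carries the trifluoroacetyl group and is part of a five-membered carbon ring, where it is double-bonded to C7. Two bonds form, C1-C9 and N4-C7. In the product, C1, N3, N4, C7 and C9 make a five-membered ring that shares C7 and C9 with the carbon ring. C9-C7 drops to a single bond, and so does C1-N3.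

Now the forecast. The forecaster reasoned that C1 would be the nucleophilic end of the dipole. The forecaster thought the trifluoroacetyl group would leave the alkene strongly electron-poor. The forecaster thought the acetyl group on C1 would reduce that nucleophilicity. The forecaster judged that the new bond at C9 would carry a burden, since C9 would be the more substituted alkene carbon. The forecaster reasoned that both features would hold the barrier up. For the lengths, the forecaster expected N4-C7 to be somewhat further developed than C1-C9, since C7 would be the less substituted, activated beta carbon. The forecaster also expected the two distances to end up fairly close, since the attack of the nucleophilic carbon on the alkene should be the main interaction. The forecaster concluded that the transition state would be central, since both distances should lie well beyond the final bond lengths.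

Now the calculation. Energies are given in electronic energy at ωB97M-V/def2-TZVP//B3LYP-D3(BJ)/def2-SVP in the gas phase and a barrier is counted from the complex of the two partners, unless something else is named. On the frontier orbitals, the gap from the HOMO of partner B to the LUMO of partner A at B3LYP-D3(BJ)/def2-SVP, 5.5 eV, is larger than the gap from the HOMO of partner A to the LUMO of partner B at B3LYP-D3(BJ)/def2-SVP, 4.5 eV. Getting the partners into shape has its price: the electronic distortion energy of partner B at B3LYP-D3(BJ)/def2-SVP in the gas phase, 11.1 kcal/mol, is smaller than that of partner A, 26.3 kcal/mol. Against that stands an electronic interaction energy of -28.2 kcal/mol between the two distorted partners at the transition state at B3LYP-D3(BJ)/def2-SVP in the gas phase. The path has a single stage. The climb on that path is a barrier of 9.1 kcal/mol at B3LYP-D3(BJ)/def2-SVP in the gas phase, in electronic energy, above the separated molecules. The same climb comes out as a barrier of 23.9 kcal/mol at ωB97M-V/def2-TZVP//B3LYP-D3(BJ)/def2-SVP in the gas phase, in electronic energy, above the complex of the two partners. The blind forecast of 18.0 kcal/mol for the barrier in electronic energy above the complex of the two partners at ωB97M-V/def2-TZVP//B3LYP-D3(BJ)/def2-SVP in the gas phase proved 5.9 kcal/mol too low. Over the whole step the calculation has a reaction energy of -16.8 kcal/mol at ωB97M-V/def2-TZVP//B3LYP-D3(BJ)/def2-SVP in the gas phase, in electronic energy, between the minima at the two ends of the path.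

On to the geometry. The optimised structure has a C1-C9 distance of 2.35 Å at the transition state. The forecast of 2.30 Å for C1-C9 proved 0.05 Å too short, which counts as a hit. The other new bond comes with an N4-C7 distance of 1.93 Å. The forecast of 2.20 Å for N4-C7 proved 0.27 Å too long. The two distances lie further apart than the forecaster expected.

How far have the bonds come? By bond order is meant the Wiberg bond order in the IAO basis, at B3LYP-D3(BJ)/def2-SVP. The new bonds stand at C1-C9 with a bond order of 0.29 at the transition state and N4-C7 with a bond order of 0.49. The bonds of the starting partners stand at C1-N3 with a bond order of 1.26, C9-C7 with a bond order of 1.33 and N3-N4 with a bond order of 2.20. C1-C9 has covered 31% of the way to its product bond order, and N4-C7 has covered 50% of the way to its product bond order. On average the two forming bonds stand at 41% of their change in bond order. As for the look of the saddle point as a whole, the blind forecast that the transition state would be central holds: the transition state is central.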